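In the ylide `C/[N+:9]([CH2-:8])=[CH:2]/C`, N9 carries a positive formal charge and a methyl group. It is bonded to C8, a methylene end with a negative formal charge, and to C2, which bears a methyl group and one hydrogen. In the alkyne `C[C:3]#[C:5]C1OCCO1`, C3 carries a methyl group, and C5 carries a saturated ring of three carbon and two oxygen atoms, attached through the carbon that stands between the two oxygens. The whole step is drawn as `C/[N+:9]([CH2-:8])=[CH:2]/C.C[C:3]#[C:5]C1OCCO1>>C[N:9]1[CH2:8][C:3](C)=[C:5](C2OCCO2)[C@@H:2]1C`. Two new bonds appear: C2-C5 forms and C8-C3 forms. C2-N9 drops to a single bond. The triple bond of the alkyne is drawn as a double bond in the product, which holds a new five-membered ring of one nitrogen and four carbon atoms. The step drawn here, read from left to right, is a 1,3-dipolar cycloaddition of an azomethine ylide to an alkyne.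

How high is the saddle point on the way to this ring? And what happens to that number when the kind of energy changes? The setting, unless another is named: electronic energy, ωB97M-V/def2-TZVP//B3LYP-D3(BJ)/def2-SVP, the gas phase, with a barrier measured from the complex of the two partners. On this footing the calculation gives a barrier that comes to 6.9 kcal/mol in electronic energy above the complex of the two partners at ωB97M-V/def2-TZVP//B3LYP-D3(BJ)/def2-SVP in the gas phase. Zero-point energy brings a barrier that comes to 7.7 kcal/mol in electronic energy with zero-point energy above the complex of the two partners at ωB97M-V/def2-TZVP//B3LYP-D3(BJ)/def2-SVP in the gas phase. The step from there to enthalpy gives a barrier that comes to 6.6 kcal/mol in enthalpy above the complex of the two partners at ωB97M-V/def2-TZVP//B3LYP-D3(BJ)/def2-SVP in the gas phase. Next comes a barrier that comes to 10.2 kcal/mol in free energy (harmonic, 1 atm) above the complex of the two partners at ωB97M-V/def2-TZVP//B3LYP-D3(BJ)/def2-SVP in the gas phase. The same comparison can be made at the level of the geometry: at B3LYP-D3(BJ)/def2-SVP in the gas phase, free energy (harmonic, 1 atm) in place of electronic energy raises the barrier, counted from the complex of the two partners, by 3.3 kcal/mol.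

The soft vibrations allow a second treatment. In the scheme after Grimme, the entropy of each vibration lies between that of a harmonic oscillator and that of a free rotor, the softer vibrations standing nearer the rotor, while zero-point energy and enthalpy stay harmonic. This scheme leads to a barrier that comes to 9.2 kcal/mol in free energy (low modes after Grimme, 1 atm) above the complex of the two partners at ωB97M-V/def2-TZVP//B3LYP-D3(BJ)/def2-SVP in the gas phase. At B3LYP-D3(BJ)/def2-SVP in the gas phase, free energy (low modes after Grimme, 1 atm) in place of electronic energy raises the barrier, counted from the complex of the two partners, by 2.3 kcal/mol. The other standard state brings a barrier that comes to 10.2 kcal/mol in free energy (harmonic, 1 M) above the complex of the two partners at ωB97M-V/def2-TZVP//B3LYP-D3(BJ)/def2-SVP in the gas phase. With the low modes after Grimme, it brings a barrier that comes to 9.2 kcal/mol in free energy (low modes after Grimme, 1 M) above the complex of the two partners at ωB97M-V/def2-TZVP//B3LYP-D3(BJ)/def2-SVP in the gas phase.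

Where does the step lead? The step carries a -80.1 kcal/mol reaction energy in electronic energy between the minima at the two ends of the path at ωB97M-V/def2-TZVP//B3LYP-D3(BJ)/def2-SVP in the gas phase. The geometry level assigns it a -76.6 kcal/mol reaction energy in electronic energy between the minima at the two ends of the path at B3LYP-D3(BJ)/def2-SVP in the gas phase.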